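`CC/[CH:1]=[CH:8]/[CH:6]=[CH2:7].CC(=O)OC[CH:9]=[O:5]`

Two bonds have to be made, C7-C9 and C1-O5, in `CC/[CH:1]=[CH:8]/[CH:6]=[CH2:7].CC(=O)OC[CH:9]=[O:5]>>CC[C@@H:1]1[CH:8]=[CH:6][CH2:7][C@H:9](COC(C)=O)[O:5]1`. As drawn, nothing is cut outright. C9-O5 drops to a single bond, C8-C1 and C7-C6 each drop to a single bond, and C6-C8 rises to a double bond. As drawn, from left to right, this step is a hetero-Diels-Alder reaction of a diene with a heterodienophile.

In the product, C1 keeps its ethyl group, C9 carries the acetoxymethyl group, and O5 links C1 to C9. The new ring holds six atoms: C1, C8, C6, C7, C9 and O5.

The saddle point and the minima on both sides were optimised at B3LYP-D3(BJ)/def2-SVP, and the other two levels are single points on those geometries. At the saddle point the reacting atoms form a ring of six atoms, and the transition state is endo, with acetoxymethyl as the reference group.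

How high is the barrier on the way to that ring? How far does the answer change from one level to the next? And what does each level give for the whole step?

Here the level is B3LYP-D3(BJ)/def2-SVP in the gas phase, energies are told in electronic energy and a barrier is measured from the separated molecules, save where something else is named. Anyone judging a computed barrier wants the shifts in view before the heights. For the first single point in the calculation, in electronic energy in the gas phase, the change from B3LYP-D3(BJ)/def2-SVP to M06-2X/6-311+G(d,p)//B3LYP-D3(BJ)/def2-SVP raises the barrier, counted from the separated molecules, by 4.6 kcal/mol. For the second, in electronic energy in the gas phase, the change from B3LYP-D3(BJ)/def2-SVP to PBE0-D3(BJ)/def2-SVP//B3LYP-D3(BJ)/def2-SVP lowers the barrier, counted from the separated molecules, by 1.6 kcal/mol.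

As for the heights themselves, in the calculation one set of structures, the saddle point and the minima on both sides as optimised at B3LYP-D3(BJ)/def2-SVP, gives a barrier in electronic energy above the separated molecules in the gas phase of 14.4 kcal/mol at B3LYP-D3(BJ)/def2-SVP, 19.0 kcal/mol at M06-2X/6-311+G(d,p) and 12.8 kcal/mol at PBE0-D3(BJ)/def2-SVP.

Now the energy of the whole step, from the two starting molecules to the ring. The optimised structures give a -29.4 kcal/mol reaction energy in electronic energy between the separate, relaxed molecules of the two sides at B3LYP-D3(BJ)/def2-SVP in the gas phase. The first single point brings a -31.2 kcal/mol reaction energy in electronic energy between the separate, relaxed molecules of the two sides at M06-2X/6-311+G(d,p)//B3LYP-D3(BJ)/def2-SVP in the gas phase. The second brings a -37.5 kcal/mol reaction energy in electronic energy between the separate, relaxed molecules of the two sides at PBE0-D3(BJ)/def2-SVP//B3LYP-D3(BJ)/def2-SVP in the gas phase.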